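Acetyl member, `CC(=O)[C:7]1=[C:9](C(C)(C)C)[O:1][C:4](=[O:3])[C:2]1=[O:5]>>CC(=O)[C:7]([C:9](C(C)(C)C)=[O:1])=[C:2]=[O:5].[C-:4]#[O+:3]`, and trifluoroacetyl member, `CC(C)(C)[C:9]1=[C:7](C(=O)C(F)(F)F)[C:2](=[O:5])[C:4](=[O:3])[O:1]1>>CC(C)(C)[C:9]([C:7](C(=O)C(F)(F)F)=[C:2]=[O:5])=[O:1].[C-:4]#[O+:3]`.

As drawn, from left to right, either reaction is a loss of carbon monoxide from a furan-2,3-dione to an alpha-oxoketene.

One change between the two reactants: the group on C7 is acetyl in the acetyl member and trifluoroacetyl in the trifluoroacetyl member, with three fluorines in place of the three hydrogens on that group's methyl carbon. Everything else in the drawings is shared, so one account covers both.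

Each reactant is a five-membered ring of four carbons and one oxygen. Round the ring: O1 is bonded to C4, which carries O3 as a carbonyl; C4 is bonded to C2, which carries O5 as a carbonyl; C2 is bonded to C7; C7 is double-bonded to C9; and C9 closes the ring back to O1 and carries a tert-butyl group.

Two bonds break, O1-C4 and C4-C2, and none forms. In the same step, as drawn, O1-C9 rises to a double bond, C2-C7 rises to a double bond, C4-O3 rises to a triple bond, and C7-C9 drops to a single bond.

Worth keeping straight where the varied group stands: on C7, an atom with neither breaking bond on it. C7 is next to C2, one end of C4-C2, and C2-C7 and C7-C9 meet at C7.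

Products: carbon monoxide, from C4 and O3, plus an open chain. In that chain C7 carries C2 as the ketene carbon with O5 at its end, C9 as a ketone carbon bearing O1 and the tert-butyl group, and the acetyl or trifluoroacetyl group intact.

No lower barrier is named where the two lie within 1.0 kcal/mol; both members' barriers are counted from the reactant at its lowest located minimum; the numbers compared are electronic energies in the gas phase; each structure is the one optimised at B3LYP-D3(BJ)/def2-SVP, whatever the level of its energy.

At M06-2X/def2-TZVP one finds a barrier of 32.2 kcal/mol for the acetyl member and of 30.3 kcal/mol for the trifluoroacetyl member, a gap of 1.9 kcal/mol with the trifluoroacetyl member as the lower.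

At ωB97M-V/def2-TZVP the barrier is 31.7 kcal/mol for the acetyl member and 29.8 kcal/mol for the trifluoroacetyl member; the trifluoroacetyl member's is the lower by 1.9 kcal/mol.

Going from M06-2X/def2-TZVP to ωB97M-V/def2-TZVP, the barrier of the acetyl member moves by -0.5 kcal/mol, that of the trifluoroacetyl member by -0.5 kcal/mol: taken as the trifluoroacetyl member's barrier less the acetyl member's, the gap is -1.9 kcal/mol before the change and after, the same to the tenth.

With 345 pairs of 238 reactions of this class counted, 1.2 kcal/mol is the median size of a barrier's move and 0.2 kcal/mol that of a gap's; eight of ten gaps move by 0.6 kcal/mol or less; where the gap is called at M06-2X/def2-TZVP, in 196 pairs, the order holds at ωB97M-V/def2-TZVP in 186, turns in none and is too close to call in 10; the count takes in this pair too.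

Turning to a further pair of the class, the estimate of the gap at ωB97M-V/def2-TZVP is the gap at M06-2X/def2-TZVP, to within 0.6 kcal/mol in eight cases of ten; against a gap's 0.2 kcal/mol, a barrier's own median move is 1.2 kcal/mol: twice as much or more; what is counted is what the change of level does to a pair's gap, not the error of either level.

This pair's gap moves by 0.0 kcal/mol, within the allowance of 0.6 kcal/mol; the trifluoroacetyl member has the lower barrier at M06-2X/def2-TZVP and at ωB97M-V/def2-TZVP alike: the order holds.

How often such an estimate holds was counted on some computed cases of the class; for further cases it may hold less often.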